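Let us begin with the ring of six atoms in which the bonds change. Four of them come from the diene `C[C:6]1=[CH:9][CH:1]=[CH:3]C1`: C6, which carries the methyl group, then C9, C1 and C3. Two come from the alkene `COC(=O)[CH:7]=[CH2:5]`: C7, which carries the ester group, and C5, the methylene end. The ring methylene of the diene stays outside this ring of six and ends up as the one-carbon bridge of the bicyclic product.

Now the fork. Two bonds form on every path, and the alkene can meet the diene in two orientations. In the ortho orientation C6-C7 and C3-C5 close, as in `C[C:6]1=[CH:9][CH:1]=[CH:3]C1.COC(=O)[CH:7]=[CH2:5]>>COC(=O)[C@@H:7]1[C@@:6]2(C)C[C@H:3]([CH:1]=[CH:9]2)[CH2:5]1`. In the meta orientation C6-C5 and C3-C7 close, as in `C[C:6]1=[CH:9][CH:1]=[CH:3]C1.COC(=O)[CH:7]=[CH2:5]>>COC(=O)[C@H:7]1[C@@H:3]2C[C@@:6](C)([CH:9]=[CH:1]2)[CH2:5]1`. The ortho products have the ester carbon C7 bonded directly to the methyl carbon C6, and the meta products have C5 between those two. On all four paths C9-C1 rises to a double bond, while C6-C9, C1-C3 and C7-C5 each drop to a single bond. Each orientation then goes by two names, endo and exo, and the four products are `COC(=O)[C@H]1C[C@H]2C=C[C@]1(C)C2` (endo ortho), `COC(=O)[C@@H]1C[C@H]2C=C[C@]1(C)C2` (exo ortho), `COC(=O)[C@@H]1C[C@]2(C)C=C[C@H]1C2` (endo meta) and `COC(=O)[C@H]1C[C@]2(C)C=C[C@H]1C2` (exo meta). In all four transition states the ester carbonyl group is s-cis to the reacting C7-C5 double bond.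

We have three questions on the board. How far have the new bonds come? How high is each barrier? Do the orientations differ, and do endo and exo differ within an orientation?

We write one convention on the board: the bond orders are of Wiberg's kind, in the IAO basis and the charges are IAO charges, at B3LYP-D3(BJ)/def2-SVP. Starting with the ortho pair, the optimised structures have C6-C7 at 2.45 Å and C3-C5 at 2.06 Å at the transition state of the endo ortho path, and C6-C7 at 2.47 Å and C3-C5 at 2.06 Å at the transition state of the exo ortho path. Turning to the meta pair, we find C6-C5 at 2.11 Å and C3-C7 at 2.34 Å at the transition state of the endo meta path, and C6-C5 at 2.12 Å and C3-C7 at 2.34 Å at the transition state of the exo meta path. Where do these structures stand along the path? The transition state is early in all four paths.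

Now we need energies, and a convention comes with them: barriers are counted from the separated molecules; unless something else is named they are given in electronic energy, in the gas phase, at ωB97M-V/def2-TZVP//B3LYP-D3(BJ)/def2-SVP. In the ortho orientation the calculation arrives at a barrier on the endo ortho path of 11.4 kcal/mol in electronic energy above the separated molecules at ωB97M-V/def2-TZVP//B3LYP-D3(BJ)/def2-SVP in the gas phase. Beside it stands a barrier on the exo ortho path of 11.8 kcal/mol in electronic energy above the separated molecules at ωB97M-V/def2-TZVP//B3LYP-D3(BJ)/def2-SVP in the gas phase. The meta orientation shows a barrier on the endo meta path of 12.5 kcal/mol in electronic energy above the separated molecules at ωB97M-V/def2-TZVP//B3LYP-D3(BJ)/def2-SVP in the gas phase. Next comes a barrier on the exo meta path of 12.8 kcal/mol in electronic energy above the separated molecules at ωB97M-V/def2-TZVP//B3LYP-D3(BJ)/def2-SVP in the gas phase.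

We set the ortho pair side by side: the barrier in electronic energy above the separated molecules at ωB97M-V/def2-TZVP//B3LYP-D3(BJ)/def2-SVP in the gas phase of the exo ortho path and that of the endo ortho path lie 0.4 kcal/mol apart, which counts as about the same. The endo ortho path and the exo ortho path lie too close to name a winner. Within the meta pair, the barrier in electronic energy above the separated molecules at ωB97M-V/def2-TZVP//B3LYP-D3(BJ)/def2-SVP in the gas phase on the endo meta path, 12.5 kcal/mol, and that on the exo meta path, 12.8 kcal/mol, are about the same. Across the orientations, going from the endo meta path to the endo ortho path lowers the barrier in electronic energy above the separated molecules at ωB97M-V/def2-TZVP//B3LYP-D3(BJ)/def2-SVP in the gas phase by 1.1 kcal/mol, from 12.5 kcal/mol to 11.4 kcal/mol. On the other cross pairing, going from the exo meta path to the endo ortho path lowers the barrier in electronic energy above the separated molecules at ωB97M-V/def2-TZVP//B3LYP-D3(BJ)/def2-SVP in the gas phase by 1.4 kcal/mol, from 12.8 kcal/mol to 11.4 kcal/mol. Over all four paths we have a range of 1.4 kcal/mol between the lowest and the highest value of the barrier in electronic energy above the separated molecules at ωB97M-V/def2-TZVP//B3LYP-D3(BJ)/def2-SVP in the gas phase in the series.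

What sets the four structures apart? We take the two new bonds in each. On the ortho side, at the transition state of the endo ortho path, C3-C5 is further along than C6-C7. Its partner reads the same way: at the transition state of the exo ortho path, C6-C7 is less advanced than C3-C5. On the meta side, C6-C5 at the transition state of the endo meta path, 2.11 Å, is shorter than C3-C7, 2.34 Å. The exo partner gives us this: C6-C5 at the transition state of the exo meta path, 2.12 Å, is shorter than C3-C7, 2.34 Å.

Next we look at the charge on C5, the methylene end of the alkene. The ortho structures carry -0.24 e on C5 at the transition state of the endo ortho path, and -0.25 e on C5 at the transition state of the exo ortho path. The meta structures carry -0.26 e on C5 at the transition state of the endo meta path, and -0.26 e on C5 at the transition state of the exo meta path.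

That leaves the four products, each set against the starting molecules. What energies do they come to? In rising order of the reaction energy in electronic energy between the separate, relaxed molecules of the two sides at ωB97M-V/def2-TZVP//B3LYP-D3(BJ)/def2-SVP in the gas phase: the exo ortho path, -30.8 kcal/mol, and the exo meta path, -30.5 kcal/mol, and the endo meta path, -30.3 kcal/mol, and the endo ortho path, -30.1 kcal/mol, about the same.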